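Which bonds have to be made and broken in `O=[CH:7][CH:5](C[C:2](O)=[O:9])[OH:1]>>O=[CH:7][C:2](O)(C[CH:5]=[O:1])[OH:9]`, and what correction and margin go with its barrier? A class here gathers steps in which the same bonds change; in this step a carbon-carbon bond forms, a hydrogen-oxygen bond forms, a carbon-carbon bond breaks, a hydrogen-oxygen bond breaks, a carbon-oxygen single bond becomes a double bond and a carbon-oxygen double bond becomes a single bond; its fellow members are steps that start from one molecule, from two public data sets, recomputed here. For the class it counts which bonds change and which of them share an atom, nothing else in the molecule; no member has more than 10 non-hydrogen atoms.

C2-C7 and O9-H1 have to be made, and C7-C5 and O1-H1 have to be broken. The reactant is an open chain of four carbons. C7 is an aldehyde carbon, with a hydrogen and a doubly bonded oxygen that carries no label. C5 bears a hydrogen and the hydroxyl group O1-H1. An unlabelled methylene joins C5 to C2, and C2 is the carbon of a carboxylic acid group, with a hydroxyl group and the carbonyl oxygen O9. The formyl group of C7 leaves C5 and binds to C2, while H1 passes from O1 to O9. C5-O1 rises to a double bond, and C2-O9 drops to a single bond. At the saddle point the reacting atoms C2, C7, C5, O1, H1 and O9 form a ring of six atoms. The product is again an open chain of four carbons, now with an aldehyde at each end: C2 bears the formyl group, two hydroxyl groups and the methylene, and C5 bears a hydrogen, the carbonyl oxygen O1 and the methylene.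

Both barriers count from the minimum at the reactant end of the path, at B3LYP-D3(BJ)/def2-SVP, with geometries and harmonic frequencies of that level, as an ideal gas at 298.15 K and 1 atm; in this class one molecule passes through the saddle point. A Gibbs free energy of activation adds to the electronic barrier the changes in zero-point energy, thermal enthalpy and, times minus the temperature, entropy. A correction of -2.8 kcal/mol leads from this step's barrier of 69.2 kcal/mol in electronic energy to 66.4 kcal/mol in free energy. 162 steps of the class are counted: their median correction is -2.6 kcal/mol, and four of five run from -4.0 kcal/mol to -1.5 kcal/mol; this step's correction lies inside that range. A margin of 1.4 kcal/mol around the electronic barrier less 2.6 kcal/mol took in at least four in five of these steps: keep it for a further step. The rule's answer for this step is 66.6 kcal/mol, the calculated barrier 66.4 kcal/mol; they part by 0.2 kcal/mol: inside the margin.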